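`O[C:2](O)=[O:4].CC(C)[CH2:3]C`

Two hydroxyl groups and a doubly bonded oxygen, O4, sit on C2 of carbonic acid, and a methyl group, an isopropyl group and two hydrogens, one of them H3, sit on C3 of a branched alkane: `O[C:2](O)=[O:4].CC(C)[CH2:3]C>>CC(C)[CH:3](C)[C:2](O)(O)[OH:4]`. A carbon-carbon bond forms, a hydrogen-oxygen bond forms, a carbon-hydrogen bond breaks and a carbon-oxygen double bond becomes a single bond: this pattern the step shares with the other members of its class, steps that start from two molecules, all from a public data set, all recomputed at one level. For the class it counts which bonds change and which of them share an atom, nothing else in the molecules; no member has more than 10 non-hydrogen atoms. Carbonic acid has C2 as its one carbon, and all three neighbours of C2 are oxygens. In the alkane C3 is the methylene carbon, bonded to a methyl carbon on one side and to the branching carbon of the isopropyl group on the other. The alkane has no oxygen and no multiple bond, and the bond it gives up is the single bond C3-H3. In this step C3-H3 breaks and H3 is taken up by O4, where the new bond O4-H3 forms. C3 is joined to C2 through the new bond C2-C3, and C2-O4 drops to a single bond. Each of the four atoms C2, C3, H3 and O4 stands in two of these changing bonds. At the saddle point these reacting atoms form a ring of four atoms. The two molecules become one. In the product `CC(C)[CH:3](C)[C:2](O)(O)[OH:4]`, C2 bears three hydroxyl groups, O4 being the oxygen of one of them, and C3 bears a methyl group, an isopropyl group, one hydrogen and C2. Both barriers count from the separated molecules, at B3LYP-D3(BJ)/def2-SVP, with geometries and harmonic frequencies of that level, as ideal gases at 298.15 K and 1 atm each; in this class two molecules meet at the saddle point. A free energy of activation holds more than the electronic barrier: the changes in zero-point energy and thermal enthalpy, and the entropy change times minus the temperature. For this step the calculation gives 81.4 kcal/mol in electronic energy and 89.6 kcal/mol in free energy: its correction is +8.2 kcal/mol. Taken alone the entropy term amounts to +11.8 kcal/mol; joining two freely moving molecules into one unit at the saddle point trades translation and rotation for vibration. 86 steps counted for the class: a median correction of +9.3 kcal/mol, four in five between +7.4 kcal/mol and +10.7 kcal/mol; this step's correction lies inside that range. For a further step of the class: its electronic barrier plus 9.3 kcal/mol, margin 1.9 kcal/mol: enough in at least four of five counted steps. The rule's answer for this step is 90.7 kcal/mol, the calculated barrier 89.6 kcal/mol; they part by 1.1 kcal/mol: inside the margin.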